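`CC(=O)c1ccc([C:10](=[O:7])[CH:8]=[C:2]=[O:4])cc1.[CH:3]#[CH:6]`

The ketene carbon C2 carries the oxygen O4 and is joined to C8, a carbon bearing one hydrogen. C8 is bonded to the carbonyl carbon C10, which holds the oxygen O7 and a benzene ring. That ring carries an acetyl group para to C10. The partner is acetylene, and the whole step is drawn as `CC(=O)c1ccc([C:10](=[O:7])[CH:8]=[C:2]=[O:4])cc1.[CH:3]#[CH:6]>>CC(=O)c1ccc(-[c:10]2[o:7][cH:3][cH:6][c:2](=[O:4])[cH:8]2)cc1`. As drawn, from left to right, this step is a [4+2] cycloaddition of an alpha-oxoketene with an alkyne to a 4H-pyran-4-one. Two bonds form, O7-C3 and C2-C6. C10-C8 rises to a double bond, C3-C6 drops from a triple to a double bond, and O7-C10 and C8-C2 each drop to a single bond. The product `CC(=O)c1ccc(-c2cc(=O)cco2)cc1` holds a six-membered ring with one ring oxygen.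

The forecaster reasoned that C2 would be strongly electrophilic and that the acyl group on C8 would make C2 more so. It judged acetylene a poor partner on either side because it would bring neither donor nor acceptor substituents. The forecaster expected no strong polarization to lower the barrier much. Bending the linear acetylene toward the ring geometry should also cost energy. For the reaction energy, the forecaster reasoned that one pi bond of acetylene and the cumulated ketene pi bond would be traded for two sigma bonds. It expected the conjugated ring of the product to make the reaction strongly downhill.

For the numbers that now enter, the level is ωB97M-V/def2-TZVP//B3LYP-D3(BJ)/def2-SVP in the gas phase and the energies are given in electronic energy, unless something else is named; a barrier is counted from the separated molecules. The calculation gives a barrier of 22.5 kcal/mol in electronic energy above the separated molecules at ωB97M-V/def2-TZVP//B3LYP-D3(BJ)/def2-SVP in the gas phase. On the height of the saddle point, the blind forecast of 30.0 kcal/mol for the barrier in electronic energy above the separated molecules at ωB97M-V/def2-TZVP//B3LYP-D3(BJ)/def2-SVP in the gas phase was 7.5 kcal/mol too high.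

Zero-point energy comes in next, and the count stands at a barrier of 23.7 kcal/mol in electronic energy with zero-point energy above the separated molecules at ωB97M-V/def2-TZVP//B3LYP-D3(BJ)/def2-SVP in the gas phase. The enthalpy of activation is the heat content of the saddle point minus that of the starting molecules, with zero-point energy, thermal energy and the pressure-volume term included. For this quantity the count stands at a barrier of 22.8 kcal/mol in enthalpy above the separated molecules at ωB97M-V/def2-TZVP//B3LYP-D3(BJ)/def2-SVP in the gas phase. Free energy brings a barrier of 34.1 kcal/mol in free energy (harmonic, 1 atm) above the separated molecules at ωB97M-V/def2-TZVP//B3LYP-D3(BJ)/def2-SVP in the gas phase. Treating the low modes after Grimme yields a barrier of 34.2 kcal/mol in free energy (low modes after Grimme, 1 atm) above the separated molecules at ωB97M-V/def2-TZVP//B3LYP-D3(BJ)/def2-SVP in the gas phase. Changing the standard state gives a barrier of 32.2 kcal/mol in free energy (harmonic, 1 M) above the separated molecules at ωB97M-V/def2-TZVP//B3LYP-D3(BJ)/def2-SVP in the gas phase. With the low modes after Grimme, that standard state gives a barrier of 32.3 kcal/mol in free energy (low modes after Grimme, 1 M) above the separated molecules at ωB97M-V/def2-TZVP//B3LYP-D3(BJ)/def2-SVP in the gas phase.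

The count can also start at the complex that the two molecules form. From that zero the calculation has a barrier of 25.8 kcal/mol in electronic energy above the complex of the two partners at ωB97M-V/def2-TZVP//B3LYP-D3(BJ)/def2-SVP in the gas phase. The same zero yields a barrier of 30.1 kcal/mol in free energy (harmonic, 1 M) above the complex of the two partners at ωB97M-V/def2-TZVP//B3LYP-D3(BJ)/def2-SVP in the gas phase. Counted from the complex of the two partners the barrier in electronic energy at B3LYP-D3(BJ)/def2-SVP in the gas phase is 5.3 kcal/mol higher than counted from the separated molecules. One caution: in a basis of this size each partner borrows the other's basis functions once the two are close, which lowers the complex and the transition state by a few kcal/mol against the separated molecules (basis-set superposition).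

The step has a -57.1 kcal/mol reaction energy in electronic energy between the separate, relaxed molecules of the two sides at ωB97M-V/def2-TZVP//B3LYP-D3(BJ)/def2-SVP in the gas phase. The blind forecast of -58.0 kcal/mol for the reaction energy in electronic energy between the separate, relaxed molecules of the two sides at ωB97M-V/def2-TZVP//B3LYP-D3(BJ)/def2-SVP in the gas phase was 0.9 kcal/mol too low, which counts as a hit. The path has a -53.8 kcal/mol reaction energy in electronic energy between the minima at the two ends of the path at ωB97M-V/def2-TZVP//B3LYP-D3(BJ)/def2-SVP in the gas phase. The same path has a -59.2 kcal/mol reaction energy in electronic energy between the minima at the two ends of the path at B3LYP-D3(BJ)/def2-SVP in the gas phase.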